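The forecaster thought first of charge on seeing this reaction: `c1([C@@H]2[C@@H]3C(=NN2CCC)/C(C[N:8](C3)C)=C/c2ccccc2)ccccc1.[CH3:5][Br:6]>>c1(/C=C2/C3=NN([C@@H]([C@H]3C[N+:8](C)(C2)[CH3:5])c2ccccc2)CCC)ccccc1.[Br-:6]`. The step is a substitution of halide by a tertiary amine. N8 bears a methyl group and two ring methylene groups, and C5 is a methyl carbon bonded to Br6. N8-C5 forms and C5-Br6 breaks, and the product side holds a quaternary ammonium cation beside a bromide anion.

The forecaster reasoned that a neutral pair would have to separate into two ions. It argued that only the attraction of those ions and the polarisability of the large substrate would stabilise that separation. The forecaster expected a good leaving group and an open methyl carbon to help, but it thought that the charge separation would weigh against them. It judged a trialkyl amine to be a much better donor than ammonia. The forecaster thought that one allylic methylene would pull mildly on N8 and reduce its nucleophilicity slightly. The large fused framework should polarise in response to the growing dipole and should reduce the barrier a little. The forecaster assumed that weak contacts between the partners would offset part of that gain. On the geometry, the forecaster reasoned that uphill charge separation would give a late transition state with much ionic character. It expected C5-Br6 to be stretched well beyond its normal length. It expected N8-C5 to be fairly short, though clearly longer than a finished ammonium bond.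

OrbMol v2 (a neural network potential) produced energies and geometries. The scale is gas-phase electronic energy, from the partners' complex, save where noted. The calculation arrives at a 30.7 kcal/mol barrier. The blind forecast of 18.0 kcal/mol for the barrier turned out 12.7 kcal/mol too low. The path started from one initial conformer.

GFN2-xTB yielded the Wiberg bond orders and the charges. At the saddle point the two changing bonds carry a bond order of 0.39 for N8-C5 at the saddle and a bond order of 0.54 for C5-Br6.

The distances come next. On the carbon-bromine bond, the reactant side has C5-Br6 measuring 1.94 Å at the start of the path, and the saddle point has C5-Br6 at 2.49 Å at the transition state. The guess of 2.48 Å for C5-Br6 turned out 0.01 Å too short. For the nitrogen-carbon bond, the product side has an N8-C5 distance of 1.50 Å at the product end of the path, and the saddle point has N8-C5 measuring 1.94 Å at the saddle. The forecast of 2.07 Å for N8-C5 turned out 0.13 Å too long. The potential imitates ωB97M-V with def2-TZVPD.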